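I start with the groups. In `Cl[c:5]1o[cH:9][cH:7][cH:1]1` a chlorine sits on C5, and C5 and C9 both flank the ring oxygen. In `O=C/[CH:3]=[CH:4]/Cl` the aldehyde group sits on C3 and a chlorine on C4. The product is `O=C[C@@H:3]1[C@@H:9]2O[C@@:5](Cl)([CH:1]=[CH:7]2)[C@H:4]1Cl`.

Now the bonds. C5-C4 forms. C9-C3 forms. C4-C3 drops to a single bond. C5-C1 drops to a single bond, and so does C7-C9. C1-C7 rises to a double bond. At the saddle point the reacting atoms form a ring of six atoms, and the approach is exo, with the aldehyde partner s-cis. The saddle point and the minima on both sides were optimised at B3LYP-D3(BJ)/def2-SVP. Every other level is a single point on those geometries.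

What do I want to know? How high is the barrier at the geometry's own level? What does each of the other levels do to it?

I fix the convention before any number: energies are given in electronic energy at B3LYP-D3(BJ)/def2-SVP in the gas phase, unless something else is named, and a barrier is counted from the separated molecules. The climb at the geometry's own level comes out as a barrier of 16.4 kcal/mol in electronic energy above the separated molecules at B3LYP-D3(BJ)/def2-SVP in the gas phase.

Shifts next, one level after another. I begin with the level that keeps the basis set: going from B3LYP-D3(BJ)/def2-SVP to ωB97X-D/def2-SVP//B3LYP-D3(BJ)/def2-SVP, in electronic energy in the gas phase, raises the barrier, counted from the separated molecules, by 3.1 kcal/mol. Then the same functional with the other basis set: going from B3LYP-D3(BJ)/def2-SVP to ωB97X-D/6-311+G(d,p)//B3LYP-D3(BJ)/def2-SVP, in electronic energy in the gas phase, raises the barrier, counted from the separated molecules, by 4.3 kcal/mol. Then a related name: going from B3LYP-D3(BJ)/def2-SVP to ωB97M-V/def2-TZVP//B3LYP-D3(BJ)/def2-SVP, in electronic energy in the gas phase, raises the barrier, counted from the separated molecules, by 3.9 kcal/mol. And the remaining level: going from B3LYP-D3(BJ)/def2-SVP to M06-2X/def2-TZVP//B3LYP-D3(BJ)/def2-SVP, in electronic energy in the gas phase, raises the barrier, counted from the separated molecules, by 4.8 kcal/mol.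

Now the barriers themselves, in the same order. The list opens with a barrier of 19.5 kcal/mol in electronic energy above the separated molecules at ωB97X-D/def2-SVP//B3LYP-D3(BJ)/def2-SVP in the gas phase. Next I note a barrier of 20.7 kcal/mol in electronic energy above the separated molecules at ωB97X-D/6-311+G(d,p)//B3LYP-D3(BJ)/def2-SVP in the gas phase. After that stands a barrier of 20.3 kcal/mol in electronic energy above the separated molecules at ωB97M-V/def2-TZVP//B3LYP-D3(BJ)/def2-SVP in the gas phase. The list closes with a barrier of 21.2 kcal/mol in electronic energy above the separated molecules at M06-2X/def2-TZVP//B3LYP-D3(BJ)/def2-SVP in the gas phase.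

What about the reaction energy? I take the same sequence of levels again. At the geometry's own level the calculation finds a reaction energy in electronic energy between the separate, relaxed molecules of the two sides at B3LYP-D3(BJ)/def2-SVP in the gas phase that comes to -9.7 kcal/mol. Then comes a reaction energy in electronic energy between the separate, relaxed molecules of the two sides at ωB97X-D/def2-SVP//B3LYP-D3(BJ)/def2-SVP in the gas phase that comes to -15.0 kcal/mol. I write down a reaction energy in electronic energy between the separate, relaxed molecules of the two sides at ωB97X-D/6-311+G(d,p)//B3LYP-D3(BJ)/def2-SVP in the gas phase that comes to -14.0 kcal/mol. Beside it I place a reaction energy in electronic energy between the separate, relaxed molecules of the two sides at ωB97M-V/def2-TZVP//B3LYP-D3(BJ)/def2-SVP in the gas phase that comes to -14.8 kcal/mol. The remaining entry is a reaction energy in electronic energy between the separate, relaxed molecules of the two sides at M06-2X/def2-TZVP//B3LYP-D3(BJ)/def2-SVP in the gas phase that comes to -10.0 kcal/mol.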